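Groups on the reacting atoms, read off the drawing: `C[CH:6]=[N+:4]=[N-:9].CCO[C:1](C)=[CH2:5]>>CCO[C@:1]1(C)[N:9]=[N:4][C@H:6](C)[CH2:5]1`. C6 carries a methyl group and one hydrogen and is bonded to N4, which bears the formal plus charge; N9 is the terminal nitrogen with the formal minus charge. On the other partner, C1 carries a methyl group and the ethoxy group, and C5 is a methylene end. Two bonds form: C6-C5 and N9-C1. C6-N4 drops to a single bond. C5-C1 drops to a single bond. The drawn product holds a five-membered ring of C1, N9, N4, C6 and C5, with the ethoxy group and a methyl group on C1 and a methyl group on C6.

The step drawn here, read from left to right, is a 1,3-dipolar cycloaddition of a diazo compound to an alkene.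

In the calculation the reacting atoms form a ring of five atoms at the saddle point. Note to self on the geometries: the saddle point and the minima on both sides were optimised at B3LYP-D3(BJ)/def2-SVP, and every other level here is a single point on those geometries. Open for me: what does each other level do to the barrier of this one saddle point? How high is that barrier at each level? And what is the reaction energy at each?

The level is B3LYP-D3(BJ)/def2-SVP in the gas phase, the energies are given in electronic energy and a barrier is counted from the separated molecules, unless something else is named.

Shifts first. Start with the two levels that keep the functional of the geometry's level and swap the basis set. For the first of the pair, set against B3LYP-D3(BJ)/def2-SVP, B3LYP-D3(BJ)/6-31G(d)//B3LYP-D3(BJ)/def2-SVP lowers the barrier, counted from the separated molecules, by 1.6 kcal/mol; both barriers are in electronic energy in the gas phase. For the second of the pair, set against B3LYP-D3(BJ)/def2-SVP, B3LYP-D3(BJ)/def2-TZVP//B3LYP-D3(BJ)/def2-SVP raises the barrier, counted from the separated molecules, by 2.6 kcal/mol; both barriers are in electronic energy in the gas phase. For the first basis set again, with the dispersion correction taken off, set against B3LYP-D3(BJ)/def2-SVP, B3LYP/6-31G(d)//B3LYP-D3(BJ)/def2-SVP raises the barrier, counted from the separated molecules, by 5.7 kcal/mol; both barriers are in electronic energy in the gas phase. Two levels with other functionals remain. For the one on the geometry's own basis set, set against B3LYP-D3(BJ)/def2-SVP, PBE0-D3(BJ)/def2-SVP//B3LYP-D3(BJ)/def2-SVP moves the barrier, counted from the separated molecules, by 0.1 kcal/mol: the two values count as about the same; both barriers are in electronic energy in the gas phase. For the last one, with its own functional and its own basis set, set against B3LYP-D3(BJ)/def2-SVP, M06-2X/6-311+G(d,p)//B3LYP-D3(BJ)/def2-SVP raises the barrier, counted from the separated molecules, by 3.3 kcal/mol; both barriers are in electronic energy in the gas phase.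

Now the barriers themselves, in that same order. The geometry's own level comes to a 16.3 kcal/mol barrier above the separated molecules, in electronic energy at B3LYP-D3(BJ)/def2-SVP in the gas phase. The first of the pair has a 14.7 kcal/mol barrier above the separated molecules, in electronic energy at B3LYP-D3(BJ)/6-31G(d)//B3LYP-D3(BJ)/def2-SVP in the gas phase. The second of the pair has an 18.9 kcal/mol barrier above the separated molecules, in electronic energy at B3LYP-D3(BJ)/def2-TZVP//B3LYP-D3(BJ)/def2-SVP in the gas phase. Next comes a 22.0 kcal/mol barrier above the separated molecules, in electronic energy at B3LYP/6-31G(d)//B3LYP-D3(BJ)/def2-SVP in the gas phase. After that stands a 16.4 kcal/mol barrier above the separated molecules, in electronic energy at PBE0-D3(BJ)/def2-SVP//B3LYP-D3(BJ)/def2-SVP in the gas phase. The last entry for the saddle point is a 19.6 kcal/mol barrier above the separated molecules, in electronic energy at M06-2X/6-311+G(d,p)//B3LYP-D3(BJ)/def2-SVP in the gas phase.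

Then the two ends of the step, level by level, in the same order again. The geometry's own level has a reaction energy that comes to -32.3 kcal/mol between the separate, relaxed molecules of the two sides, in electronic energy at B3LYP-D3(BJ)/def2-SVP in the gas phase. The first of the pair has a reaction energy that comes to -36.1 kcal/mol between the separate, relaxed molecules of the two sides, in electronic energy at B3LYP-D3(BJ)/6-31G(d)//B3LYP-D3(BJ)/def2-SVP in the gas phase. The second of the pair has a reaction energy that comes to -28.2 kcal/mol between the separate, relaxed molecules of the two sides, in electronic energy at B3LYP-D3(BJ)/def2-TZVP//B3LYP-D3(BJ)/def2-SVP in the gas phase. Next comes a reaction energy that comes to -29.5 kcal/mol between the separate, relaxed molecules of the two sides, in electronic energy at B3LYP/6-31G(d)//B3LYP-D3(BJ)/def2-SVP in the gas phase. After that stands a reaction energy that comes to -39.9 kcal/mol between the separate, relaxed molecules of the two sides, in electronic energy at PBE0-D3(BJ)/def2-SVP//B3LYP-D3(BJ)/def2-SVP in the gas phase. The last entry is a reaction energy that comes to -38.1 kcal/mol between the separate, relaxed molecules of the two sides, in electronic energy at M06-2X/6-311+G(d,p)//B3LYP-D3(BJ)/def2-SVP in the gas phase.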